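In the reaction `N#CC[C@@H:7]([CH:6]=[CH2:9])[O:1][C:2]#[N:8]>>N#CC/[CH:7]=[CH:6]/[CH2:9][N:8]=[C:2]=[O:1]`, N8-C9 forms and O1-C7 breaks. As drawn, from left to right, this step is a [3,3]-sigmatropic rearrangement of an allylic cyanate or thiocyanate to an isocyanate or isothiocyanate. The reactant is a cyanate: O1 links C7 to C2, and C2 carries N8 by a triple bond. C7 is a stereocentre bearing one hydrogen, a cyanomethyl group and a vinyl group made of C6 and C9, with C9 as its methylene end. The product is an isocyanate in which N8 stands on the methylene carbon C9. C2-O1 rises to a double bond, N8-C2 is a triple bond in the reactant and a double bond in the product, C7-C6 rises to a double bond drawn trans, and C6-C9 drops to a single bond. At the saddle point the reacting atoms form a ring of six atoms. Barriers are heights above the reactant at its lowest located minimum; the level is B3LYP-D3(BJ)/def2-SVP throughout, and the kind of energy is electronic; a solvent model enters by single points alone, on the geometries optimised in the gas phase. In a conductor-like polarizable continuum model of acetonitrile this step's barrier is 13.3 kcal/mol; in the SMD (solvation model based on density) continuum model of acetonitrile it is 12.4 kcal/mol, a shift of -0.9 kcal/mol with the change of model. Among the steps counted for the class, 384 in all, eight of ten shifts lie from -1.3 kcal/mol to -0.3 kcal/mol, around a median of -0.7 kcal/mol; this step, itself counted, lies within that span. With a further step of the class in view, the class's rule gives that step's barrier in the SMD model of acetonitrile as the one in the conductor-like model of acetonitrile less 0.7 kcal/mol; the margin that goes with the estimate is 0.6 kcal/mol, the span's greatest distance from the median; the margin is as wide as the shift scatters in the class and says nothing of a model's accuracy; more than half of the median shift is margin here (0.6 kcal/mol of 0.7 kcal/mol): the direction carries to a further step, the size much less so. On the present step 13.3 kcal/mol less 0.7 kcal/mol comes out at 12.6 kcal/mol, and the calculation in the SMD model of acetonitrile has 12.4 kcal/mol, and that leaves 0.2 kcal/mol, inside the margin; without the 0.7 kcal/mol of the rule the gap is 0.9 kcal/mol.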